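`[CH:2]#[N+:5][O-:3].CO/[CH:9]=[CH:1]/[N+](=O)[O-]`

C2-C1 and O3-C9 are the two bonds to be made, and no bond is broken outright, in the step `[CH:2]#[N+:5][O-:3].CO/[CH:9]=[CH:1]/[N+](=O)[O-]>>CO[C@H:9]1[O:3][N:5]=[CH:2][C@@H:1]1[N+](=O)[O-]`. As drawn, from left to right, this step is a 1,3-dipolar cycloaddition of a nitrile oxide to an alkene. The nitrile oxide `[CH:2]#[N+:5][O-:3]` is a chain of three heavy atoms, C2, N5 and O3. C2 bears one hydrogen as its sole substituent and is triple-bonded to N5. N5 carries a formal positive charge, and O3, bonded to N5 alone, carries a formal negative charge. The alkene `CO/[CH:9]=[CH:1]/[N+](=O)[O-]` has two carbons, C9 and C1, joined by a double bond, and each of them bears one hydrogen. C9 carries a methoxy group through that group's oxygen, and C1 carries a nitro group through its nitrogen. As drawn, the two groups stand trans across the C1-C9 double bond. The nitro group has formal charges of its own, and none of its bonds stands among those that change.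

Each end of the three-atom chain meets one carbon of the alkene. C2 bonds to C1, the carbon with the nitro group, and O3 bonds to C9, the carbon with the methoxy group. In the same step, C2-N5 drops to a double bond and C1-C9 drops to a single bond. N5-O3 is drawn as a single bond on both sides. The product `CO[C@H:9]1[O:3][N:5]=[CH:2][C@@H:1]1[N+](=O)[O-]` contains a ring of five atoms, running from O3 through N5, C2, C1 and C9 and back to O3. In this ring C2 keeps its hydrogen and is double-bonded to N5, and neither N5 nor O3 carries a formal charge. C1 is now bonded to its hydrogen, the nitro group, C2 and C9. C9 is bonded to its hydrogen, the methoxy oxygen, O3 and C1, and so it bears two oxygens. The nitro group thus sits on the ring carbon next to C2, and the methoxy group sits on the ring carbon next to O3. C1 and C9 are both stereocentres in the product, each with its configuration drawn. At the saddle point the reacting atoms C2, N5, O3, C9 and C1 form a ring of five atoms.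

Counted from the complex of the two partners, the energies are electronic, at B3LYP-D3(BJ)/def2-SVP in the gas phase; how far a bond has come is measured by the share made of its change in Wiberg bond order from end to end of the path. 15.6 kcal/mol is the barrier, -33.5 kcal/mol the reaction energy. The saddle point has C2-C1 at 2.16 Å (bond order 0.31) and O3-C9 at 2.38 Å (bond order 0.20). On the mean the two forming bonds have come 26% of their way at the saddle point; the 1,461 steps of its class computed alike show a median of 26%, eight of ten between 21% and 31%: this step lies inside that span. These steps split at their median reaction energy, -34.6 kcal/mol: the more downhill half has its saddle points at a median of 24%, the other half at 29%: in this class the bonds have come less far at the saddle points of the more downhill steps; this step is of the less downhill half. Over 87 classes computed alike the classes' saddle points lie at a median of 27% in the most downhill third of the classes, by their median reaction energies (-107.9 kcal/mol to -31.5 kcal/mol), of 39% in the middle third and of 51% in the third at the uphill end (-9.5 kcal/mol to +39.7 kcal/mol); this step's class, at -34.6 kcal/mol, stands in the first third; for related steps textbooks know this direction, the more downhill the earlier the saddle point, as the Hammond postulate. A next step of this step's class has 5 points to allow for around the class's median: eight of ten or more of its steps keep within that; less far the more downhill that next step is. For steps of this kind the more reliable ωB97M-V/def2-TZVP puts the reaction energy about 10 kcal/mol lower than B3LYP-D3(BJ)/def2-SVP does, which would make it about -44 kcal/mol for this step. At ωB97M-V/def2-TZVP the median reaction energy for this step's class would be about -45 kcal/mol in place of -34.6 kcal/mol.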